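Which bonds have to be made and which broken in `[CH:4]#[N+:8][O-:3].FC(F)(F)[CH:1]=[O:7]>>FC(F)(F)[C@@H:1]1[O:3][N:8]=[CH:4][O:7]1`? Two bonds form: C4-O7 and O3-C1. No bond breaks outright, for every pair of atoms joined on the left stays joined on the right. O7-C1 drops to a single bond. C4-N8 is a triple bond on the left and a double bond on the right. N8-O3 is drawn as a single bond on both sides.

The step drawn here, read from left to right, is a 1,3-dipolar cycloaddition of a nitrile oxide to a carbonyl group.

What are the two molecules? The nitrile oxide `[CH:4]#[N+:8][O-:3]` is a chain of three atoms, C4, N8 and O3, with a formal positive charge on N8 and a formal negative charge on O3. The other partner, `[O:7]=[CH:1]C(F)(F)F`, is trifluoroacetaldehyde, and its carbonyl group is the pair C1 and O7.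

What does each reacting atom bear? C4 carries one hydrogen, and N8 carries no group of its own, as its two neighbours are C4 and O3. O3 and O7 are terminal atoms with nothing further on them. C1 carries a hydrogen and the trifluoromethyl group. That group is the one substituent other than hydrogen anywhere in the step, and it stands directly on a reacting atom.

Which end meets which? The carbon of the chain, C4, joins the carbonyl oxygen, O7. The oxygen of the chain, O3, joins the carbonyl carbon, C1. Each partner thus gives its carbon to the oxygen of the other.

What comes out? The product `FC(F)(F)[C@H:1]1[O:7][CH:4]=[N:8][O:3]1` is a five-membered ring that runs from C1 through O3, N8, C4 and O7 back to C1. It holds two oxygens and one nitrogen, and the two oxygens are not neighbours: C1 stands between them on one side, and N8 and C4 on the other. C4 keeps its hydrogen and is double-bonded to N8. C1 now bears four different substituents, and the product is drawn with one configuration at that centre. The formal charges of the chain are gone.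

What shape do the atoms take on the way? At the saddle point the reacting atoms form a ring of five atoms: C4, N8, O3, C1 and O7.

Counted from the complex of the two partners, the energies are electronic, at B3LYP-D3(BJ)/def2-SVP in the gas phase; how far a bond has come is measured by the share made of its change in Wiberg bond order from end to end of the path. 15.2 kcal/mol up to the saddle point, -30.1 kcal/mol from end to end of the path. The saddle point has C4-O7 at 1.99 Å (bond order 0.31) and O3-C1 at 2.06 Å (bond order 0.33).

31%: so far, on the mean, the two forming bonds have come at the saddle point; over 50 steps of the class, computed alike, the median is 30%, and the middle eight tenths run from 27% to 31%: this step lies at the upper edge of that span, within a point of its end. Of these steps the half with a reaction energy of -28.4 kcal/mol or under has its saddle points at a median of 29%, the other half at 31%: in this class the bonds have come less far at the saddle points of the more downhill steps; this step is of the more downhill half. Beside two other classes computed alike, from the most downhill on, each with its median reaction energy and the median of how far the bonds have come at its saddle points: 97 steps of the kind a gas-phase shift of a hydrogen from oxygen to silicon within the Lewis adduct of a silylene with a single water or alcohol molecule, the second half of the insertion into the O-H bond: -55.3 kcal/mol, 60%; this step's own class, 50 steps: -28.4 kcal/mol, 30%; 76 steps of the kind an uncatalysed transfer of two hydrogens from an alcohol to an imine: +3.8 kcal/mol, 52%. A next step of this step's class has 3 points to allow for around the class's median: eight of ten or more of its steps keep within that; less far the more downhill that next step is. B3LYP-D3(BJ)/def2-SVP puts this step's reaction energy too high: on the same geometries ωB97M-V/def2-TZVP gives -38.1 kcal/mol. At ωB97M-V/def2-TZVP the median reaction energy for this step's class would be about -38 kcal/mol in place of -28.4 kcal/mol.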